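Student: In the step `N#Cc1ccc([C:6](=[CH2:8])[N-:5][N+:9]#[C:2]c2ccccc2)cc1>>N#Cc1ccc([C:6]2=[N:5][N:9]=[C:2](c3ccccc3)[CH2:8]2)cc1`, which bonds change, and how high is the barrier?

Tutor: Start with the groups as drawn. C2 carries a phenyl ring and is triple-bonded to N9, which bears the formal positive charge. N9 is joined to N5, which bears the formal negative charge. N5 sits on C6, and C6 carries a benzene ring with a cyano group at its para position. C6 is also double-bonded to C8, a methylene end.

The step drawn here, read from left to right, is a 1,5-electrocyclisation of an N-vinyl nitrile imine.

On the right stands a five-membered ring with two nitrogens in it. One bond forms, C2-C8. C6-C8 drops to a single bond, and N5-C6 rises to a double bond. C2-N9 is drawn triple on the left and double on the right.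

How long is the forming bond at the saddle point? The optimised structure shows a C2-C8 distance of 2.41 Å at the transition state, against a C2-C8 distance of 1.51 Å at the product end of the path.

Charges are IAO charges and bond orders are Wiberg bond orders in the IAO basis, at B3LYP-D3(BJ)/def2-SVP. How far has the new bond come there? The saddle point has a bond order of 0.32 for C2-C8 at the transition state, and C2-C8 has covered 27% of the way to its product bond order. What of the bonds that were already drawn? Here the calculation has a bond order of 1.28 for N5-C6, a bond order of 1.98 for C2-N9 and a bond order of 1.51 for C6-C8. Where does that place the saddle point between the two ends? The saddle point is early, and the path has a single stage.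

Does charge pass between the two atoms that join? For one end of the new bond the calculation places a charge of 0.06 e on C2 at the reactant end of the path and a charge of 0.06 e on C2 at the transition state. At the other end it places a charge of -0.37 e on C8 at the reactant end of the path and a charge of -0.38 e on C8 at the transition state.

Now your question on the height. Unless something else is named, an energy here is a free energy (harmonic, 1 atm) at ωB97M-V/def2-TZVP on geometries from B3LYP-D3(BJ)/def2-SVP in the gas phase, and a barrier is counted from the reactant at its lowest located minimum. For this closure the calculation arrives at a barrier of 14.7 kcal/mol in free energy (harmonic, 1 atm) above the reactant at its lowest located minimum at ωB97M-V/def2-TZVP//B3LYP-D3(BJ)/def2-SVP in the gas phase. And where does the step end? Its end point comes out as a reaction energy of -47.2 kcal/mol in free energy (harmonic, 1 atm) between the separate, relaxed molecules of the two sides at ωB97M-V/def2-TZVP//B3LYP-D3(BJ)/def2-SVP in the gas phase.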